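Here is the step on the board: `[N-:7]=[N+:3]=[O:8].CC(C)(C)C[C:2]#[CH:6]>>CC(C)(C)C[c:2]1[o:8][n:3][n:7][cH:6]1`. The forecaster thought of nitrous oxide as a poor dipole with a weak push from its terminal nitrogen. As drawn, from left to right, this step is a 1,3-dipolar cycloaddition of nitrous oxide to an alkyne.

Read the drawing with me before we go back to that thought. Partner A is `[N-:7]=[N+:3]=[O:8]`, which bears N3, N7 and O8, and partner B is `[CH:6]#[C:2]CC(C)(C)C`, which bears C2 and C6. N3 stands in the middle of partner A, bonded to N7 on one side and O8 on the other. C6 carries a hydrogen, and C2 carries the branched side chain. Two bonds form, O8-C2 and N7-C6. The product is a ring of five atoms, running from C2 through O8, N3, N7 and C6 back to C2.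

So what would you guess from that alone? The forecaster argued that the oxygen end would be reluctant to build a bond to carbon. It reasoned that the alkyne offered only a small inductive push from its side chain. The forecaster expected no strong pairing of donor and acceptor, and it thought the bending of the dipole would cost considerable energy. The forecaster judged that these costs should weigh on the barrier, and it guessed a figure for it.

What about the two new bonds? The forecaster reasoned that N7 would be the better nucleophile, probably a mistake since the oxygen is usually the nucleophilic end of nitrous oxide, and that C6 would be the easier carbon to reach. O8 was expected to suffer from the side chain on C2. The forecaster expected N7-C6 to be clearly more advanced than O8-C2, and it guessed a length for each. And how far along the path should the saddle point sit? The forecaster judged the ring to be only moderately stabilized, and it concluded that the transition state should be central.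

Now turn to the calculation. Does the path pass through an intermediate? The path runs in one stage. Before the first energy, one convention: energies are given in enthalpy at ωB97M-V/def2-TZVP//B3LYP-D3(BJ)/def2-SVP in the gas phase and a barrier is counted from the separated molecules, unless something else is named.

How high is the pass? For a first look, the calculation has a barrier of 22.7 kcal/mol above the separated molecules, in electronic energy at B3LYP-D3(BJ)/def2-SVP in the gas phase. Now the enthalpy: the computed path has a barrier of 28.2 kcal/mol above the separated molecules, in enthalpy at ωB97M-V/def2-TZVP//B3LYP-D3(BJ)/def2-SVP in the gas phase. The blind forecast of 27.0 kcal/mol for the barrier in enthalpy above the separated molecules at ωB97M-V/def2-TZVP//B3LYP-D3(BJ)/def2-SVP in the gas phase lies 1.2 kcal/mol under the calculated value and counts as a hit. And where does the path end up? The step closes with a reaction energy that comes to -43.7 kcal/mol between the separate, relaxed molecules of the two sides, in enthalpy at ωB97M-V/def2-TZVP//B3LYP-D3(BJ)/def2-SVP in the gas phase.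

What is the energy at the saddle point spent on? The saddle point asks for 30.2 kcal/mol of electronic energy to distort partner A into its transition-state shape at B3LYP-D3(BJ)/def2-SVP in the gas phase. It also asks for 8.6 kcal/mol of electronic energy to distort partner B into its transition-state shape at B3LYP-D3(BJ)/def2-SVP in the gas phase. The contact itself brings an electronic interaction energy of -16.0 kcal/mol between the two distorted partners at the transition state at B3LYP-D3(BJ)/def2-SVP in the gas phase.

Which pair of frontier orbitals stands closer? The gap from the HOMO of partner A to the LUMO of partner B at B3LYP-D3(BJ)/def2-SVP, 10.3 eV, is larger than the gap from the HOMO of partner B to the LUMO of partner A at B3LYP-D3(BJ)/def2-SVP, 6.8 eV. For the charges and bonds to come, bond orders are Wiberg bond orders in the IAO basis and charges are IAO charges, at B3LYP-D3(BJ)/def2-SVP. Which way does charge move? Partner B has given up 0.11 e of charge at the transition state, and partner A has taken up 0.11 e of charge at the transition state.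

Now look at the geometry of the saddle point, one new bond at a time. The optimised structure has an O8-C2 distance of 2.18 Å at the transition state. The forecast of 2.40 Å for O8-C2 is 0.22 Å longer than the calculated value. The other new bond comes with an N7-C6 distance of 2.00 Å. The forecast of 2.20 Å for N7-C6 is 0.20 Å longer than the calculated value. In the finished ring you find an O8-C2 distance of 1.34 Å at the product end of the path and an N7-C6 distance of 1.37 Å.

Last question: how far have the bonds come? At the saddle point you read O8-C2 with a bond order of 0.26 at the transition state and N7-C6 with a bond order of 0.40. The bonds already present in the partners carry O8-N3 with a bond order of 1.43, N3-N7 with a bond order of 2.11 and C2-C6 with a bond order of 2.47. O8-C2 has made 22% of its change in bond order, and N7-C6 has made 32% of its change in bond order. The two forming bonds have made 27% of their change in bond order on average, with a synchronicity of 0.82 at the transition state. The blind forecast that the transition state would be central does not hold: the transition state is early.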